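Two molecules stand at the start of all four paths: the diene `C/[CH:4]=[CH:1]/[CH:7]=[CH2:9]` and the imine `C/[N:8]=[CH:5]/c1ccncc1`. The diene ends in C4, which carries a methyl group, and in C9, a methylene end. The imine offers C5, which carries the pyridine ring, and N8, which carries a methyl group. Each end of the diene has to find one atom of the imine, so two pairings are open, and the fork begins there.

What does each pairing make? One of them runs `C/[CH:4]=[CH:1]/[CH:7]=[CH2:9].C/[N:8]=[CH:5]/c1ccncc1>>C[C@H:4]1[CH:1]=[CH:7][CH2:9][N:8](C)[C@@H:5]1c1ccncc1`. Here C4-C5 and C9-N8 form, and these are the ortho paths. The other runs `C/[CH:4]=[CH:1]/[CH:7]=[CH2:9].C/[N:8]=[CH:5]/c1ccncc1>>C[C@@H:4]1[CH:1]=[CH:7][CH2:9][C@@H:5](c2ccncc2)[N:8]1C`. Here C9-C5 and C4-N8 form, and these are the meta paths. Either way a ring of six atoms closes. On every path C1-C7 rises to a double bond, while C4-C1 drops to a single bond, C7-C9 drops to a single bond and C5-N8 drops to a single bond.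

Each pairing then comes in two forms, exo and endo, with the same new bonds and a different product. Exo ortho ends at `C[C@H]1C=CCN(C)[C@@H]1c1ccncc1` and endo ortho at `C[C@H]1C=CCN(C)[C@H]1c1ccncc1`. Exo meta ends at `C[C@@H]1C=CC[C@@H](c2ccncc2)N1C` and endo meta at `C[C@H]1C=CC[C@@H](c2ccncc2)N1C`. Three things are open. How far have the new bonds come at each transition state? How high does each transition state stand? What sets the four apart?

Take the new bonds to begin with. By bond order is meant the Wiberg bond order in the IAO basis, at B3LYP-D3(BJ)/def2-SVP. On all four paths the reacting atoms form a ring of six atoms at the transition state. The exo ortho saddle point shows 2.70 Å for C4-C5 and 1.84 Å for C9-N8 at the transition state of the exo ortho path, and the two forming bonds have made 36% of their change in bond order on average. The exo meta structure has 2.61 Å for C9-C5 and 1.85 Å for C4-N8 at the transition state of the exo meta path, and the two forming bonds have made 38% of their change in bond order on average. Turning to the endo forms, the ortho saddle point shows 2.44 Å for C4-C5 and 1.89 Å for C9-N8 at the transition state of the endo ortho path, and the two forming bonds have made 40% of their change in bond order on average. The optimised endo meta structure has 2.25 Å for C9-C5 and 1.98 Å for C4-N8 at the transition state of the endo meta path, and the two forming bonds have made 42% of their change in bond order on average.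

With the geometries in place, how high does each transition state stand? Unless something else is named, an energy here is an electronic energy at ωB97M-V/def2-TZVP on geometries from B3LYP-D3(BJ)/def2-SVP in the gas phase and a barrier is counted from the separated molecules. For the four paths, in rising order of the barrier in electronic energy above the separated molecules at ωB97M-V/def2-TZVP//B3LYP-D3(BJ)/def2-SVP in the gas phase: the exo meta path, 20.9 kcal/mol; the endo meta path, 23.0 kcal/mol, and the exo ortho path, 23.2 kcal/mol, about the same; the endo ortho path, 25.0 kcal/mol. The four span a range of 4.1 kcal/mol between the lowest and the highest value of the barrier in electronic energy above the separated molecules at ωB97M-V/def2-TZVP//B3LYP-D3(BJ)/def2-SVP in the gas phase in the series.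

How do the two meta paths compare, with their shared new bonds? The exo meta path is favoured over the endo meta path, of the paths computed, and the barrier in electronic energy above the separated molecules at ωB97M-V/def2-TZVP//B3LYP-D3(BJ)/def2-SVP in the gas phase of the endo meta path lies 2.1 kcal/mol above that of the exo meta path.

How evenly do the two new bonds develop at each saddle point? In rising order of the synchronicity at the transition state: the exo ortho path, 0.51; the exo meta path, 0.57; the endo ortho path, 0.66; the endo meta path, 0.85.

Which of the two new bonds has come further? C9-N8 is further along than C4-C5 at the transition state of the exo ortho path, and at the transition state of the endo ortho path, C9-N8 is further along than C4-C5. On the meta side, at the transition state of the exo meta path, C4-N8 is further along than C9-C5.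

Where on its path does each transition state sit? The transition state of the exo meta path is early, and the transition state of the exo ortho path is early. The transition state of the endo ortho path is central, and the transition state of the endo meta path is central.

That leaves the ring products themselves. For these the calculation gives a reaction energy of -31.6 kcal/mol in electronic energy between the separate, relaxed molecules of the two sides at ωB97M-V/def2-TZVP//B3LYP-D3(BJ)/def2-SVP in the gas phase on the exo ortho path. Next comes a reaction energy of -30.4 kcal/mol in electronic energy between the separate, relaxed molecules of the two sides at ωB97M-V/def2-TZVP//B3LYP-D3(BJ)/def2-SVP in the gas phase on the exo meta path. Then comes a reaction energy of -29.8 kcal/mol in electronic energy between the separate, relaxed molecules of the two sides at ωB97M-V/def2-TZVP//B3LYP-D3(BJ)/def2-SVP in the gas phase on the endo ortho path. The fourth is a reaction energy of -31.2 kcal/mol in electronic energy between the separate, relaxed molecules of the two sides at ωB97M-V/def2-TZVP//B3LYP-D3(BJ)/def2-SVP in the gas phase on the endo meta path.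

Does the reaction energy go along with the barrier here?

Among the four paths, in two of the three pairs that differ in both, the lower barrier in electronic energy above the separated molecules at ωB97M-V/def2-TZVP//B3LYP-D3(BJ)/def2-SVP in the gas phase goes with the lower reaction energy between the separate, relaxed molecules of the two sides, in the other one with the higher: the two do not go one way together; in two further pairs the barrier differs though the reaction energy does not.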